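In `CC(C)(C)O[C:9]1=[CH:3][O:4][C@H:5]1C>>CC(C)(C)O/[C:9](=[CH:5]\C)[CH:3]=[O:4]`, O4-C5 breaks. No pair of atoms that stood apart is joined. O4-C3 rises to a double bond, C9-C5 rises to a double bond, and C3-C9 drops to a single bond.

What is being opened? The reactant `C[C@@H:5]1[O:4][CH:3]=[C:9]1OC(C)(C)C` is drawn as a four-membered ring, running from C9 to C3, on to O4, on to C5 and back to C9. The double bond of the ring lies between C9 and C3. Three of the ring atoms are carbon and one is oxygen.

What hangs on the ring? C9 carries the tert-butoxy group through that group's oxygen. C3 carries one hydrogen. C5 carries one hydrogen and the methyl group, and it is the stereocentre of the reactant as drawn. None of these bonds to substituents changes in the step.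

What stands at the other end? O4-C5 is a ring bond and it breaks, so the product `C/[CH:5]=[C:9](/[CH:3]=[O:4])OC(C)(C)C` has no ring. O4 is now the carbonyl oxygen of an aldehyde at C3. C3 is joined to C9 by a single bond, and C9 is joined to C5 by a double bond, with the tert-butoxy group still on C9 and the methyl group still on C5. The stereocentre at C5 is gone, and the double bond at C5 is drawn with a fixed geometry.

Is anything gained or lost on the way? Reactant and product hold the same atoms, so the two are isomers, and neither carries a formal charge. Each hydrogen stays on the carbon that held it. The whole change is one step, from one minimum over one saddle point to the other minimum.

How high is that saddle point? No structure was relaxed in a solvent: each number there rests on single points at the gas-phase geometries and is set against the gas phase; energies are electronic, at B3LYP-D3(BJ)/def2-SVP, the barrier counted from the minimum at the reactant end of the path; 0.5 kcal/mol or less counts as about the same. For the opening of the ring, the calculation finds a barrier of 24.2 kcal/mol in the gas phase.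

Acetonitrile lowers the barrier by 1.0 kcal/mol in the conductor-like model and lowers it by 0.6 kcal/mol in SMD. Toluene lowers the barrier by 0.5 kcal/mol in the conductor-like model and lowers it by 0.3 kcal/mol in SMD: both count as about the same as in the gas phase. In the conductor-like model the barrier comes out about the same in acetonitrile and in toluene: 0.5 kcal/mol apart.

The charges are IAO charges. The labelled atoms are C9, C3, O4 and C5, the ring atoms of the reactant as drawn; at them O4-C5 breaks, O4-C3 rises to a double bond, C9-C5 rises to a double bond and C3-C9 drops to a single bond. The labelled atoms bear about as much charge, whatever its sign, at the transition state as at the reactant end of the path. In every 100 steps computed alike whose labelled atoms bear about as much charge, signs aside, at the transition state, acetonitrile in the conductor-like model lowers the barrier in 48, raises it in 17 and leaves it about the same in 35: this step belongs to the 48 with the lower barrier; in SMD acetonitrile lowers this step's barrier.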